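`CC/[CH:3]=[N+:1](/C)[O-:4].CCC[CH:2]=[CH2:6]`

Let us start with what sits on the reacting atoms. C3 carries an ethyl group and one hydrogen and is double-bonded to N1. N1 carries a methyl group and O4, with a formal positive charge on N1 and a formal negative charge on O4. In the other partner, C2 bears a propyl group and C6 is a bare methylene end. We put the step on the board as drawn: `CC/[CH:3]=[N+:1](/C)[O-:4].CCC[CH:2]=[CH2:6]>>CCC[C@@H:2]1[C@H:3](CC)[N:1](C)[O:4][CH2:6]1`.

As drawn, from left to right, this step is a 1,3-dipolar cycloaddition of a nitrone to an alkene.

Reading the drawing, C3-C2 forms and O4-C6 forms. C3-N1 drops to a single bond, and so does C2-C6. A five-membered ring closes through C2, C3, N1, O4 and C6.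

What should this step cost, and what should it pay back? The forecaster reasoned that neither partner carried an activating substituent. It expected a frontier orbital gap of no special size and a barrier typical of an unactivated pair. The forecaster argued that the step trades a carbon-carbon pi bond and a carbon-nitrogen pi bond with its charge separation for two sigma bonds. The forecaster concluded that the step should be downhill in electronic energy despite a cost for the ring.

Now we need a convention. Unless the sentence names something else, read every energy as electronic energy at ωB97M-V/def2-TZVP on geometries from B3LYP-D3(BJ)/def2-SVP in the gas phase and every barrier as measured from the separated molecules.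

We begin with the bare saddle point, which stands at a 17.2 kcal/mol barrier at ωB97M-V/def2-TZVP//B3LYP-D3(BJ)/def2-SVP in the gas phase, in electronic energy, above the separated molecules. The blind forecast of 13.0 kcal/mol for the barrier in electronic energy above the separated molecules at ωB97M-V/def2-TZVP//B3LYP-D3(BJ)/def2-SVP in the gas phase turned out 4.2 kcal/mol too low.

Let us go through the kinds of energy, one at a time. Zero-point energy brings us to an 18.7 kcal/mol barrier at ωB97M-V/def2-TZVP//B3LYP-D3(BJ)/def2-SVP in the gas phase, in electronic energy with zero-point energy, above the separated molecules. The next entry on the board adds thermal motion and the pressure-volume work at both ends of the climb. With both in place the saddle point stands at an 18.0 kcal/mol barrier at ωB97M-V/def2-TZVP//B3LYP-D3(BJ)/def2-SVP in the gas phase, in enthalpy, above the separated molecules. Free energy brings a 31.9 kcal/mol barrier at ωB97M-V/def2-TZVP//B3LYP-D3(BJ)/def2-SVP in the gas phase, in free energy (harmonic, 1 atm), above the separated molecules. Treating the low modes after Grimme gives a 32.4 kcal/mol barrier at ωB97M-V/def2-TZVP//B3LYP-D3(BJ)/def2-SVP in the gas phase, in free energy (low modes after Grimme, 1 atm), above the separated molecules. Switching the standard state leaves us with a 30.5 kcal/mol barrier at ωB97M-V/def2-TZVP//B3LYP-D3(BJ)/def2-SVP in the gas phase, in free energy (low modes after Grimme, 1 M), above the separated molecules.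

From where do we count? The two partners also form a complex, and that minimum is a starting point of its own. From there the climb comes out as a 22.4 kcal/mol barrier at ωB97M-V/def2-TZVP//B3LYP-D3(BJ)/def2-SVP in the gas phase, in electronic energy, above the complex of the two partners. The same zero, with the low modes treated as before, offers a 24.9 kcal/mol barrier at ωB97M-V/def2-TZVP//B3LYP-D3(BJ)/def2-SVP in the gas phase, in free energy (low modes after Grimme, 1 M), above the complex of the two partners.

How far apart do the two zeros lie? Counted from the complex of the two partners the barrier in electronic energy at B3LYP-D3(BJ)/def2-SVP in the gas phase is 7.3 kcal/mol higher than counted from the separated molecules. One caution: in a basis of this size each partner borrows the other's basis functions once the two are close, which lowers the complex and the transition state by a few kcal/mol against the separated molecules (basis-set superposition).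

Where does the step lead? The path ends with a -25.2 kcal/mol reaction energy at ωB97M-V/def2-TZVP//B3LYP-D3(BJ)/def2-SVP in the gas phase, in electronic energy, between the minima at the two ends of the path. We also note a -19.5 kcal/mol reaction energy at B3LYP-D3(BJ)/def2-SVP in the gas phase, in electronic energy, between the minima at the two ends of the path. The calculation adds a -30.4 kcal/mol reaction energy at ωB97M-V/def2-TZVP//B3LYP-D3(BJ)/def2-SVP in the gas phase, in electronic energy, between the separate, relaxed molecules of the two sides. The blind forecast of -32.0 kcal/mol for the reaction energy in electronic energy between the separate, relaxed molecules of the two sides at ωB97M-V/def2-TZVP//B3LYP-D3(BJ)/def2-SVP in the gas phase turned out 1.6 kcal/mol too low, which counts as a hit.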